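`O=[N+]([O-])c1ccc([Se@@:1]([CH2:3][CH3:8])=[O:5])cc1`

The bonds to be made and broken, H8-O5, H8-C8 and C3-Se1, are read off the labelled reaction `O=[N+]([O-])c1ccc([Se@@:1]([CH2:3][CH3:8])=[O:5])cc1>>[CH2:8]=[CH2:3].O=[N+]([O-])c1ccc([Se:1][OH:5])cc1`. As drawn, from left to right, this step is a selenoxide syn elimination. The left side is one molecule, a selenoxide. Its selenium atom, Se1, bears three groups as drawn: a benzene ring, an ethyl group attached through C3, and the oxygen O5, drawn with a double bond to Se1. The stereo mark in the drawing makes Se1 a stereocentre. The benzene ring carries a nitro group para to Se1. This group, drawn with a positive nitrogen and a negative oxygen, lies outside the named atoms and appears unchanged on the right. In the ethyl group, C3 is the methylene carbon, bearing two hydrogens and Se1, and C8 is the methyl carbon, bearing three hydrogens, one of which is H8. Read along the chain, the named atoms run O5, Se1, C3, C8, H8, with O5 at one end and H8 at the other. H8-C8 breaks, and H8 is taken up by O5 as H8-O5 forms, joining the two ends of that chain. C3-Se1 breaks, which detaches the two-carbon unit from selenium. C8-C3 rises to a double bond. The right side holds two molecules. One is ethene, in which C3 and C8 each bear two hydrogens. In the other, Se1 keeps the nitro-bearing ring and now bears O5 as a singly bonded hydroxyl group, with the former H8 on O5. In this class one molecule passes through the saddle point; level, geometries and harmonic frequencies: B3LYP-D3(BJ)/def2-SVP; an ideal gas, 298.15 K, 1 atm; barriers count from the reactant at its lowest located minimum. A Gibbs free energy of activation adds to the electronic barrier the changes in zero-point energy, thermal enthalpy and, times minus the temperature, entropy. In electronic energy 18.3 kcal/mol, in free energy 15.2 kcal/mol: this reaction's correction comes to -3.1 kcal/mol. Over 69 counted reactions of the class: a median of -3.6 kcal/mol, -4.3 kcal/mol to -3.0 kcal/mol for four in five; here it lies inside that range. A margin of 0.7 kcal/mol around the electronic barrier less 3.6 kcal/mol took in at least four in five of these reactions: keep it for a further reaction. What the median correction gives here, 14.7 kcal/mol, misses the computed 15.2 kcal/mol by 0.5 kcal/mol: inside the margin. On the same geometries the more reliable ωB97M-V/def2-TZVP gives this step an electronic barrier of 26.1 kcal/mol.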